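`CCC(=O)c1cc[c:8]([O:2][C:4](C)=[S:3])cc1`

Two bonds have to be dealt with on this page, one made and one broken, C8-S3 and C8-O2, in `CCC(=O)c1cc[c:8]([O:2][C:4](C)=[S:3])cc1>>CCC(=O)c1cc[c:8]([S:3][C:4](C)=[O:2])cc1`. As drawn, from left to right, this step is a 1,3 shift of an aryl group from oxygen to sulfur in O-aryl thiono compounds. The molecule on the left is a benzene ring with two groups on opposite ring carbons. One group is a ketone whose carbonyl carbon also carries an ethyl group. The other group starts at C8, the ring carbon joined to oxygen O2. O2 links C8 to C4, and C4 carries a methyl group and a double bond to sulfur S3. The molecule on the right is a thioester. In it, sulfur S3 is the atom on the ring, S3 is joined to C4, and C4 carries the methyl group and a double bond to O2. C8-S3 is the new bond on the product side, and C8-O2 is lost. O2-C4, a single bond on the left, rises to a double bond. C4-S3, a double bond on the left, drops to a single bond. C8 has two ring carbons as neighbours and carries no hydrogen on either side of the arrow. One set of geometries, optimised at B3LYP-D3(BJ)/def2-SVP, serves both levels; by reaction energy is meant the difference between the reactant and the product, each at its lowest located minimum; the comparison is of electronic energies in the gas phase. This step's reaction energy reads -10.6 kcal/mol at M06-2X/def2-TZVP and -11.6 kcal/mol at ωB97M-V/def2-TZVP; the shift is -1.0 kcal/mol. Within the class, over 253 counted steps, the shift has its median at -1.2 kcal/mol; -1.5 kcal/mol to -1.1 kcal/mol holds eight of ten; this step is among those counted and lies over that span. With a further step of this class in hand, the reaction energy at ωB97M-V/def2-TZVP is estimated as the one at M06-2X/def2-TZVP less 1.2 kcal/mol, allowing 0.3 kcal/mol, that span's farthest reach from its median; the margin tells how well the one level can stand in for the other in this class, not how accurate either is. On this step: -10.6 kcal/mol less 1.2 kcal/mol gives -11.8 kcal/mol; the calculation at ωB97M-V/def2-TZVP has -11.6 kcal/mol; the two values lie 0.2 kcal/mol apart, inside the margin; if the 1.2 kcal/mol is left out, the gap comes to 1.0 kcal/mol; a step beyond the span's end nearer the median can still lie inside the margin, which is the span's longer side.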